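What can be read off the structures before any energy is asked for? The ethyl member is `CC[C:3](=[CH2:4])[CH2:1][N+:8](C)(C)[O-:7]` and the propanoyl member is `CCC(=O)[C:3](=[CH2:4])[CH2:1][N+:8](C)(C)[O-:7]`. Both carry two methyl groups and the oxide oxygen O7 on the positively charged nitrogen N8, and both have a methylene end, C4, on the double bond. For the ethyl member the reaction as drawn is `CC[C:3](=[CH2:4])[CH2:1][N+:8](C)(C)[O-:7]>>CC[C:3]([CH2:4][O:7][N:8](C)C)=[CH2:1]`. C4-O7 forms and C1-N8 breaks. In the same step C3-C1 rises to a double bond and C4-C3 drops to a single bond.

The one thing changed is the group on C3: ethyl in one member, propanoyl in the other. C3 is bonded to both C4 and C1: the group stands next to the carbon that takes up O7 and next to the carbon that lets go of N8.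

What should such a group do? The forecaster reasoned that the propanoyl carbonyl would make C4 an electrophilic carbon open to attack by O7. It expected a transition state like a conjugate addition, with negative charge at C3 spread onto the carbonyl oxygen. The ethyl group would offer no such acceptor. The forecaster expected the propanoyl member to have the lower barrier, and it guessed a size for the gap.

The setting, unless another is named: electronic energy, ωB97M-V/def2-TZVP//B3LYP-D3(BJ)/def2-SVP, the gas phase, with a barrier measured from the reactant at its lowest located minimum. Which member has which barrier? The blind forecast that the propanoyl member would have the lower barrier holds: the barrier in electronic energy above the reactant at its lowest located minimum at ωB97M-V/def2-TZVP//B3LYP-D3(BJ)/def2-SVP in the gas phase for the ethyl member, 25.3 kcal/mol, is higher than that for the propanoyl member, 17.3 kcal/mol. How wide is the gap between them? The barrier in electronic energy above the reactant at its lowest located minimum at ωB97M-V/def2-TZVP//B3LYP-D3(BJ)/def2-SVP in the gas phase of the ethyl member lies 8.0 kcal/mol above that of the propanoyl member. The blind forecast of 3.0 kcal/mol for the gap by which the propanoyl member would lie below the other, both barriers taken in electronic energy above the reactant at its lowest located minimum at ωB97M-V/def2-TZVP//B3LYP-D3(BJ)/def2-SVP in the gas phase, came out 5.0 kcal/mol too small.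

What do the two transition states look like, bond by bond? The bond orders are of Wiberg's kind, in the IAO basis and the charges are IAO charges, at B3LYP-D3(BJ)/def2-SVP. How far has the new carbon-oxygen bond come? The share of its change in bond order that C4-O7 has made at the transition state of the ethyl member, 29%, is smaller than that at the transition state of the propanoyl member, 41%. And what of the bond to nitrogen, on the other side of C3? The share of its change in bond order that C1-N8 has made at the transition state of the ethyl member, 61%, is larger than that at the transition state of the propanoyl member, 45%. Within each member, do the two bonds keep pace? At the transition state of the ethyl member, C4-O7 is less advanced than C1-N8, while at the transition state of the propanoyl member, C1-N8 and C4-O7 are about equally far along. Where on the path do these structures stand? The transition state is central in both members.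

Do the two end carbons of the allyl unit carry the same charge in both members? The charge on C4 at the transition state of the propanoyl member, -0.13 e, is more positive than that at the transition state of the ethyl member, -0.20 e, and the charge on C1 at the transition state of the ethyl member, -0.26 e, is more negative than that at the transition state of the propanoyl member, -0.19 e. What of the nitrogen and the oxygen? The two members are about the same in the charge on N8 and the charge on O7, all at the transition state.

Where does the step end, once both bonds have changed? The reaction energy in electronic energy between the reactant and the product, each at its lowest located minimum at ωB97M-V/def2-TZVP//B3LYP-D3(BJ)/def2-SVP in the gas phase for the propanoyl member, -10.6 kcal/mol, and that for the ethyl member, -11.3 kcal/mol, are about the same. Is the ordering of the two barriers tied to one level? The barrier in electronic energy above the reactant at its lowest located minimum at B3LYP-D3(BJ)/def2-SVP in the gas phase for the propanoyl member, 10.0 kcal/mol, is lower than that for the ethyl member, 14.9 kcal/mol.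

Does the share of change made by C4-O7 go along with the barrier in this pair?

In this pair the lower barrier in electronic energy above the reactant at its lowest located minimum at ωB97M-V/def2-TZVP//B3LYP-D3(BJ)/def2-SVP in the gas phase goes with the larger share of its change in bond order that C4-O7 has made at the transition state.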